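`C[C:5]12[NH:3][CH:8]=[N:2][CH:4]1[CH2:6]2`

At the saddle point the reacting atoms form a ring of six atoms: C4, C6, C5, N3, C8 and N2. The step as drawn is `C[C:5]12[NH:3][CH:8]=[N:2][CH:4]1[CH2:6]2>>[H]/[N:3]=[CH:8]/[N:2]=[CH:4]\[C:5](C)=[CH2:6]`.

What does the reactant look like? It has two rings. A five-membered ring of C5, N3, C8, N2 and C4 shares the carbons C4 and C5 with a three-membered ring that C6 completes. C5 carries the methyl group, and C8 stands between the two nitrogens, with its double bond to N2 and a single bond to N3.

Which bonds must change on the way to the product? Two bonds break, C4-C6 and C5-N3, and both rings open. C5-C6, C8-N3 and C4-N2 each rise to a double bond, and C8-N2 drops to a single bond. The product is an open chain that runs from N3 through C8, N2, C4 and C5 to the methylene end C6, and the methyl group stays on C5.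

How high does the saddle point of this step lie, and how far does that number differ from level to level? The saddle point and the minima on both sides were optimised at B3LYP-D3(BJ)/def2-SVP in the gas phase, and every other level here is a single point on those geometries. Unless something else is named, an energy here is an electronic energy at B3LYP-D3(BJ)/def2-SVP in the gas phase, and a barrier is counted from the minimum at the reactant end of the path.

What share of the barrier belongs to the dispersion term? At B3LYP-D3(BJ)/def2-SVP, in electronic energy, the D3(BJ) dispersion term moves the barrier, counted from the minimum at the reactant end of the path, by 0.2 kcal/mol, which counts as about the same.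

What does a move to M06-2X/def2-TZVP do to the barrier? Set against B3LYP-D3(BJ)/def2-SVP, M06-2X/def2-TZVP//B3LYP-D3(BJ)/def2-SVP raises the barrier, counted from the minimum at the reactant end of the path, by 5.9 kcal/mol, both in electronic energy in the gas phase.

And a move to ωB97M-V/def2-TZVP? Set against B3LYP-D3(BJ)/def2-SVP, ωB97M-V/def2-TZVP//B3LYP-D3(BJ)/def2-SVP raises the barrier, counted from the minimum at the reactant end of the path, by 4.2 kcal/mol, both in electronic energy in the gas phase.

Where, then, does the barrier itself stand at each level? With the saddle point and the minima on both sides kept as optimised at B3LYP-D3(BJ)/def2-SVP, the barrier in electronic energy above the minimum at the reactant end of the path in the gas phase comes to 53.2 kcal/mol at B3LYP-D3(BJ)/def2-SVP, 53.5 kcal/mol at B3LYP/def2-SVP, 59.1 kcal/mol at M06-2X/def2-TZVP and 57.5 kcal/mol at ωB97M-V/def2-TZVP.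

One question remains: how far apart do the two ends of the path lie, the two rings at one end and the open chain at the other? The calculation arrives at a reaction energy of 10.7 kcal/mol in electronic energy between the minima at the two ends of the path at B3LYP-D3(BJ)/def2-SVP in the gas phase and a reaction energy of 10.6 kcal/mol in electronic energy between the minima at the two ends of the path at B3LYP/def2-SVP//B3LYP-D3(BJ)/def2-SVP in the gas phase. The two remaining levels give a reaction energy of 13.8 kcal/mol in electronic energy between the minima at the two ends of the path at M06-2X/def2-TZVP//B3LYP-D3(BJ)/def2-SVP in the gas phase and a reaction energy of 12.5 kcal/mol in electronic energy between the minima at the two ends of the path at ωB97M-V/def2-TZVP//B3LYP-D3(BJ)/def2-SVP in the gas phase.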